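Start with the drawing. `Fc1ccccc1[C:2]#[N+:1][S-:9]` has a fluorophenyl ring on C2, with fluorine on the ring carbon next to the one that bears C2. C2 is joined to N1, and N1 to S9. N1 carries the formal positive charge and S9 the formal negative charge. The ends of this chain are C2 and S9. The other molecule is `c1cc([C:5]#[CH:3])co1`. Its triple bond joins C5 and C3. C5 carries the furan ring, attached through a ring carbon. C3 carries hydrogen. One alkyne end is substituted, the other is bare.

Now the fork. The chain ends have to bond to the alkyne carbons, and I see two ways to pair them. Pairing one: C2-C3 forms and S9-C5 forms. That is the substituted carbon at sulfur path, `Fc1ccccc1[C:2]#[N+:1][S-:9].c1cc([C:5]#[CH:3])co1>>Fc1ccccc1-[c:2]1[n:1][s:9][c:5](-c2ccoc2)[cH:3]1`, with the product `Fc1ccccc1-[c:2]1[cH:3][c:5](-c2ccoc2)[s:9][n:1]1`. Pairing two: C2-C5 forms and S9-C3 forms. That is the substituted carbon at carbon path, `Fc1ccccc1[C:2]#[N+:1][S-:9].c1cc([C:5]#[CH:3])co1>>Fc1ccccc1-[c:2]1[n:1][s:9][cH:3][c:5]1-c1ccoc1`, with the product `Fc1ccccc1-[c:2]1[n:1][s:9][cH:3][c:5]1-c1ccoc1`. Each path makes two new bonds from the same atoms. The fluorophenyl ring stays on C2 on both paths, and the furan ring stays on C5.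

I compare the products. Both have a five-membered ring in which nitrogen and sulfur are bonded to each other. They differ in where the furan ring stands. In the product of the substituted carbon at sulfur path, C5 is bonded to S9, and C3 with its hydrogen stands between C5 and C2. In the product of the substituted carbon at carbon path, C5 is bonded to C2, and C3 with its hydrogen is bonded to S9. There the two outer rings sit on neighbouring atoms of the new ring.

What is open? Which pairing has the lower barrier? How far has each new bond come at the transition state? How even is the progress of the two new bonds on each path? How do the reaction energies stand? I take these one at a time, and I start with the bonds.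

The bond orders are of Wiberg's kind, in the IAO basis, at B3LYP-D3(BJ)/def2-SVP. On pairing one I look at C2-C3 and S9-C5. C2-C3 stands at 20% of its change in bond order at the transition state of the substituted carbon at sulfur path. S9-C5 stands at 17% of its change in bond order. Now pairing two, with C2-C5 and S9-C3. C2-C5 stands at 18% of its change in bond order at the transition state of the substituted carbon at carbon path. S9-C3 stands at 26% of its change in bond order.

That settles the bonds at each saddle point. Now the heights. Both paths start from the same two molecules. Energies are given in electronic energy at ωB97M-V/def2-TZVP//B3LYP-D3(BJ)/def2-SVP in the gas phase, unless something else is named, and a barrier is counted from the separated molecules. Which pairing has the lower barrier? Going from the substituted carbon at sulfur path to the substituted carbon at carbon path lowers the barrier in electronic energy above the separated molecules at ωB97M-V/def2-TZVP//B3LYP-D3(BJ)/def2-SVP in the gas phase by 1.7 kcal/mol, from 11.8 kcal/mol to 10.1 kcal/mol. The verdict on the fork comes next: the substituted carbon at carbon path is favoured over the substituted carbon at sulfur path, of the paths computed.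

I turn to the two transition states side by side. Where does each stand on the way from the molecules to the product? The transition state is early in both paths. How far have the new bonds come on average, path against path? The mean share of their change in bond order that the two forming bonds have made at the transition state of the substituted carbon at sulfur path, 18%, and that at the transition state of the substituted carbon at carbon path, 22%, are about the same. How even is their progress? The synchronicity at the transition state of the substituted carbon at carbon path, 0.81, is smaller than that at the transition state of the substituted carbon at sulfur path, 0.91.

Now the products. How do the two reaction energies stand? The reaction energy in electronic energy between the separate, relaxed molecules of the two sides at ωB97M-V/def2-TZVP//B3LYP-D3(BJ)/def2-SVP in the gas phase on the substituted carbon at sulfur path, -87.3 kcal/mol, is lower than that on the substituted carbon at carbon path, -86.2 kcal/mol.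

One thing remains. Each path also has a barrier at the level of its geometries. The calculation comes to a barrier on the substituted carbon at sulfur path of 7.7 kcal/mol in electronic energy above the separated molecules at B3LYP-D3(BJ)/def2-SVP in the gas phase. Next comes a barrier on the substituted carbon at carbon path of 6.7 kcal/mol in electronic energy above the separated molecules at B3LYP-D3(BJ)/def2-SVP in the gas phase.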